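`CC[C:5](=[O:7])/[CH:3]=[C:4](/C)[O:8][C:1](=O)COC(C)=O`

An ethyl group and the carbonyl oxygen O7 sit on C5. A methyl group and the oxygen O8 sit on C4. C3, which joins C5 to C4, carries one hydrogen. The reaction as drawn is `CC[C:5](=[O:7])/[CH:3]=[C:4](/C)[O:8][C:1](=O)COC(C)=O>>CC/[C:5]([O:7][C:1](=O)COC(C)=O)=[CH:3]/[C:4](C)=[O:8]`.

As drawn, from left to right, this step is a 1,5-shift of an acyl group between the two oxygens of an enol ester of a 1,3-dicarbonyl compound.

What is the reactant, and what does the acyl group consist of? In the reactant, C3 and C4 share a carbon-carbon double bond, C5 is a ketone carbon, and O8 links C4 to the carbonyl carbon C1. C1 also bears its own carbonyl oxygen and a methylene carbon, and that methylene carbon carries an acetoxy group. The two oxygens O7 and O8 stand at the ends of a chain of five atoms: O8, C4, C3, C5, O7. C1 is attached at the O8 end.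

Which bonds change? O7-C1 forms and O8-C1 breaks. C5-C3 rises to a double bond and C4-O8 rises to a double bond. O7-C5 drops to a single bond and C3-C4 drops to a single bond. The ethyl group, the methyl group, the hydrogen on C3 and the acetoxy group keep their attachments.

What is new in the product? The acyl group now sits on O7, and C5 is the enol carbon, bearing the ethyl group and O7. C4 is a ketone carbon bearing the methyl group, with O8 as its carbonyl oxygen.

Electronic energies in the gas phase, barriers from the reactant at its lowest located minimum; both levels on geometries from B3LYP-D3(BJ)/def2-SVP. This step's barrier reads 15.0 kcal/mol at B3LYP/def2-SVP and 14.9 kcal/mol at B3LYP-D3(BJ)/def2-SVP, a move by -0.1 kcal/mol. Over 208 steps of the class, computed alike, that change has a median of -0.1 kcal/mol; its middle eight tenths run from -1.8 kcal/mol to +0.3 kcal/mol: this step lies inside that span. A small median move, -0.1 kcal/mol: what counts on a next step of this class computed alike is the allowance, 1.7 kcal/mol around the barrier at B3LYP/def2-SVP with the median added: it held in eight of ten or more of these steps. For this step the sum is 14.9 kcal/mol and the barrier at B3LYP-D3(BJ)/def2-SVP 14.9 kcal/mol: 0.0 kcal/mol apart, within the allowance; without the median added the miss is 0.1 kcal/mol; this step is itself among the 208 steps counted.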